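Which bonds have to be made and which broken in `COC(=O)[C@@]1(NC(C)=O)C[C@H:6]2[CH:4]=[CH:5][C@@H:2]1[C:1](=O)[O:8]2>>O=[C:1]=[O:8].COC(=O)[C@@]1(NC(C)=O)C[CH:6]=[CH:4][CH:5]=[CH:2]1`?

As drawn, from left to right, this step is a retro-Diels-Alder loss of carbon dioxide from the bicyclic adduct of a 2-pyrone and an alkene.

Start with the breaking, and you find two bonds: C2-C1 and C6-O8. Now the making. Can you find a pair of labelled atoms that are joined in the products and apart in the reactant? You cannot: what is made here is double bonds, between atoms already joined. C2-C5 rises to a double bond. C4-C6 rises to a double bond. O8-C1 rises to a double bond. C5-C4 drops to a single bond.

What does the reactant look like around these atoms? Its two bridgehead carbons are C2 and C6, and three bridges of two atoms each join them. One bridge is the alkene, C4 and C5, with C4 bonded to C6 and C5 bonded to C2. The second is the lactone: C1, which carries the carbonyl oxygen and is bonded to C2, and the ring oxygen O8, which is bonded to C6. The third is a methylene group on C6 and a quaternary carbon on C2.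

What do the reacting atoms carry? C2, C4, C5 and C6 each bear one hydrogen. The substituents stand on the quaternary carbon, next to C2: a methyl ester group and an acetamido group, joined through its nitrogen.

What is new in the products? You have carbon dioxide, with C1 between O8 and the old carbonyl oxygen, and the six-membered carbocycle now holds a conjugated diene, in which C2, C5, C4 and C6 are alkene carbons. Of the three stereocentres drawn in the reactant, the quaternary carbon is the one left.

In this class one molecule passes through the saddle point; level, geometries and harmonic frequencies: B3LYP-D3(BJ)/def2-SVP; an ideal gas, 298.15 K, 1 atm; barriers count from the reactant at its lowest located minimum. The Gibbs free energy of activation is the electronic barrier plus the changes in zero-point energy and thermal enthalpy, plus the entropy term, which is minus the temperature times the change in entropy. The barrier goes from 28.5 kcal/mol in electronic energy to 25.9 kcal/mol in free energy: by -2.6 kcal/mol. The entropy term alone comes to -0.3 kcal/mol: a single molecule keeps its translation and nearly all its rotation on the way to the saddle point. 59 reactions of the class are counted: their median correction is -3.1 kcal/mol, and four of five run from -3.6 kcal/mol to -2.7 kcal/mol; here it lies over that range. What to try on a further reaction of the class: take off 3.1 kcal/mol, allow a margin of 0.5 kcal/mol; at least four cases in five stayed inside that. Here: 28.5 kcal/mol less 3.1 kcal/mol leaves 25.4 kcal/mol, against 25.9 kcal/mol computed: 0.5 kcal/mol apart, inside the margin; the margin is the longer of that range's two sides from the median, so a reaction beyond the end nearer the median can still lie inside it.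

How often such an estimate holds was counted on some computed cases of the class; for further cases it may hold less often.

This step's electronic barrier is better taken from ωB97M-V/def2-TZVP, which on the same geometries gives 35.6 kcal/mol.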